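Start with what the drawings settle. Ammonia borane, `[BH3-:4][NH3+:5]`, is the same partner in both reactions, with H5 on N5 and H4 on B4. The imine `C[C:1](C)=[N:6]c1cc(F)cc(F)c1` has two methyl groups on C1 and a 3,5-difluorophenyl group on N6. The imine `C[C:1](C)=[N:6]c1c(F)c(F)c(F)c(F)c1F` has the same two methyl groups on C1 and a pentafluorophenyl group on N6. H5-N6 forms and H4-C1 forms, while H5-N5 breaks and B4-H4 breaks. The varied group sits on N6, an atom that gains a bond, and N6 is joined to C1, which gains one too.

What should such a change do? The forecaster reasoned that electron withdrawal through the ring would make C1 more eager for the hydride and N6 a poorer acceptor of the proton. The forecaster judged the hydride movement to be the demanding part. The forecaster reasoned that the pentafluorophenyl group would withdraw more strongly than the 3,5-difluorophenyl group. The forecaster expected the pentafluorophenyl member to have the lower barrier, and it guessed a gap reduced by the loss of basicity at N6.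

Energies are given in electronic energy at ωB97M-V/def2-TZVP//B3LYP-D3(BJ)/def2-SVP in the gas phase, unless something else is named, and a barrier is counted from the separated molecules. On the order of the two members, the blind forecast that the pentafluorophenyl member would have the lower barrier holds: the barrier in electronic energy above the separated molecules at ωB97M-V/def2-TZVP//B3LYP-D3(BJ)/def2-SVP in the gas phase for the 3,5-difluorophenyl member, 12.7 kcal/mol, is higher than that for the pentafluorophenyl member, 11.2 kcal/mol. The blind forecast of 2.0 kcal/mol for the gap by which the pentafluorophenyl member would lie below the other, both barriers taken in electronic energy above the separated molecules at ωB97M-V/def2-TZVP//B3LYP-D3(BJ)/def2-SVP in the gas phase, came out 0.5 kcal/mol too large, which counts as a hit. Counted as one difference, the barrier in electronic energy above the separated molecules at ωB97M-V/def2-TZVP//B3LYP-D3(BJ)/def2-SVP in the gas phase of the 3,5-difluorophenyl member lies 1.5 kcal/mol above that of the pentafluorophenyl member.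

What moved inside each transition state needs a measure of its own: bond orders are Wiberg bond orders in the IAO basis, at B3LYP-D3(BJ)/def2-SVP. The group sits on N6. How far has the new bond to that atom come? The share of its change in bond order that H5-N6 has made at the transition state of the 3,5-difluorophenyl member, 41%, is larger than that at the transition state of the pentafluorophenyl member, 31%. The same hydrogen has to leave N5, and how far has H5-N5 come? The share of its change in bond order that H5-N5 has made at the transition state of the pentafluorophenyl member, 31%, is smaller than that at the transition state of the 3,5-difluorophenyl member, 41%. Are the two bonds at H5 matched within each member? H5-N5 and H5-N6 are about equally far along at the transition state of the pentafluorophenyl member, and H5-N5 and H5-N6 are about equally far along at the transition state of the 3,5-difluorophenyl member.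

Next comes C1, the neighbour of N6, which receives H4. What of H4-C1? The share of its change in bond order that H4-C1 has made at the transition state of the pentafluorophenyl member, 44%, is larger than that at the transition state of the 3,5-difluorophenyl member, 36%. And B4-H4, the bond that supplies that hydrogen? The share of its change in bond order that B4-H4 has made at the transition state of the pentafluorophenyl member, 48%, is larger than that at the transition state of the 3,5-difluorophenyl member, 39%. Are the two bonds at H4 matched within each member? At the transition state of the pentafluorophenyl member, B4-H4 and H4-C1 are about equally far along, and at the transition state of the 3,5-difluorophenyl member, B4-H4 and H4-C1 are about equally far along. Within one member, how do the two breaking bonds compare? At the transition state of the pentafluorophenyl member, H5-N5 is less advanced than B4-H4, and H5-N5 and B4-H4 are about equally far along at the transition state of the 3,5-difluorophenyl member.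

What does the average over all four bonds say? The mean share of their change in bond order that the four forming and breaking bonds have made at the transition state of the pentafluorophenyl member, 38%, and that at the transition state of the 3,5-difluorophenyl member, 39%, are about the same. How evenly do the bonds change? The synchronicity at the transition state of the pentafluorophenyl member, 0.87, is smaller than that at the transition state of the 3,5-difluorophenyl member, 0.97. Where on the path do the transition states stand? The transition state is early in both members. Where does each step end? The reaction energy in electronic energy between the separate, relaxed molecules of the two sides at ωB97M-V/def2-TZVP//B3LYP-D3(BJ)/def2-SVP in the gas phase for the pentafluorophenyl member, -28.0 kcal/mol, is higher than that for the 3,5-difluorophenyl member, -29.2 kcal/mol.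

Does the share of change that H5-N5 has made go along with the barrier in this pair?

In this pair the lower barrier in electronic energy above the separated molecules at ωB97M-V/def2-TZVP//B3LYP-D3(BJ)/def2-SVP in the gas phase goes with the smaller share of its change in bond order that H5-N5 has made at the transition state.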